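`COC(=O)C[N+:4]([CH-:9][CH:5]=[CH2:6])=[CH2:8]`

One new bond has to be made, C8-C6, three others change their order, and no bond is broken outright, as drawn here: `COC(=O)C[N+:4]([CH-:9][CH:5]=[CH2:6])=[CH2:8]>>COC(=O)C[N:4]1[CH:9]=[CH:5][CH2:6][CH2:8]1`. The step drawn here, read from left to right, is a 1,5-electrocyclisation of a C-vinyl azomethine ylide.

The reacting atoms make up an open chain of five: C8, N4, C9, C5 and C6, in that order. C8 is a methylene end with two hydrogens, double-bonded to N4. N4 carries the formal positive charge and has three neighbours: C8, C9 and a methylene carbon outside the reacting chain. That outside methylene carries the methyl ester group, which is bonded to no other reacting atom. C9 carries the formal negative charge and one hydrogen. C5 also has one hydrogen and is double-bonded to C6, the second methylene end. Neither methylene end bears any substituent, and these two carbons are the atoms that have to meet.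

Four bonds are involved. C8-C6 forms. N4-C8 drops to a single bond, C5-C6 drops to a single bond, and C9-C5 rises to a double bond. The bonds of the ester side chain stand unchanged on both sides of the arrow.

The product is a neutral five-membered ring, and C8-C6 is its new bond. N4 is now an uncharged ring nitrogen that keeps the ester side chain, C9 and C5 are alkene carbons with one hydrogen each, and C6 and C8 are ring methylene groups.

Barriers from the reactant at its lowest located minimum, in electronic energy, in the gas phase, on geometries optimised at B3LYP-D3(BJ)/def2-SVP. Between B3LYP-D3(BJ)/def2-SVP and B3LYP-D3(BJ)/def2-TZVP this step's barrier moves by +0.9 kcal/mol: from 10.8 kcal/mol to 11.7 kcal/mol. The class's own record, 93 steps computed alike: a median move of +0.5 kcal/mol, eight of ten from +0.3 kcal/mol to +1.0 kcal/mol: this step lies inside that span. Between B3LYP-D3(BJ)/def2-SVP and B3LYP-D3(BJ)/def2-TZVP the class's median move is small, +0.5 kcal/mol: on a next step of this class computed alike it is the allowance that counts: 0.5 kcal/mol around the barrier at B3LYP-D3(BJ)/def2-SVP with the median added, as in eight of ten or more of these steps. For this step too the sum came within the allowance: 11.3 kcal/mol, 0.4 kcal/mol from its barrier at B3LYP-D3(BJ)/def2-TZVP; taken as it is, the barrier at B3LYP-D3(BJ)/def2-SVP misses that at B3LYP-D3(BJ)/def2-TZVP by 0.9 kcal/mol; this step is one of the 93 steps counted.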